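Student: How far does the barrier of this step depend on the level of theory?

Tutor: Let us begin with the bonds that have to be made and broken, and for that we need the step as drawn: `CC(C)/[CH:9]=[S+:3]/[O-:7].C[C:1](C)=[CH:4]C=O>>CC(C)[C@@H:9]1[S:3][O:7][C@@H:4](C=O)[C:1]1(C)C`. Two bonds form, C9-C1 and O7-C4. C9-S3 drops to a single bond, and C1-C4 drops to a single bond. On the left, C9 carries an isopropyl group and a hydrogen and is doubly bonded to S3, which bears a positive formal charge, while O7 on S3 bears the negative one. In the partner molecule, C1 carries two methyl groups and C4 carries the aldehyde group. On the right, C9, S3, O7, C4 and C1 make a five-membered ring that keeps all of these groups as substituents.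

The step drawn here, read from left to right, is a 1,3-dipolar cycloaddition of a sulfine (a thiocarbonyl oxide) to an alkene.

The saddle point and the minima on both sides were optimised at B3LYP-D3(BJ)/def2-SVP, and each other level here is a single point on those geometries. At the saddle point the reacting atoms form a ring of five atoms, with the shape exo and with the aldehyde carbonyl group s-cis to the reacting C1-C4 double bond.

Your question now splits up. What does the dispersion term do to the barrier of this one saddle point? What does going to PBE0-D3(BJ)/def2-SVP do to it? And how high is the barrier at each level?

Energies are given in electronic energy at B3LYP-D3(BJ)/def2-SVP in the gas phase, unless something else is named, and a barrier is counted from the separated molecules. Start with the dispersion term. At B3LYP-D3(BJ)/def2-SVP, in electronic energy, the D3(BJ) dispersion term lowers the barrier, counted from the separated molecules, by 12.3 kcal/mol. As for the other move, going from B3LYP-D3(BJ)/def2-SVP to PBE0-D3(BJ)/def2-SVP//B3LYP-D3(BJ)/def2-SVP, in electronic energy in the gas phase, moves the barrier, counted from the separated molecules, by 0.7 kcal/mol, which counts as about the same.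

With the shifts in hand, the heights themselves come next. With the saddle point and the minima on both sides kept as optimised at B3LYP-D3(BJ)/def2-SVP, the barrier in electronic energy above the separated molecules in the gas phase comes to 10.7 kcal/mol at B3LYP-D3(BJ)/def2-SVP, 23.0 kcal/mol at B3LYP/def2-SVP and 10.0 kcal/mol at PBE0-D3(BJ)/def2-SVP.

The step as a whole has a question of its own: what energy lies between the molecules on the left and the product on the right? The calculation gives a reaction energy in electronic energy between the separate, relaxed molecules of the two sides at B3LYP-D3(BJ)/def2-SVP in the gas phase that comes to -35.6 kcal/mol. Beside it stands a reaction energy in electronic energy between the separate, relaxed molecules of the two sides at B3LYP/def2-SVP//B3LYP-D3(BJ)/def2-SVP in the gas phase that comes to -23.4 kcal/mol. Last comes a reaction energy in electronic energy between the separate, relaxed molecules of the two sides at PBE0-D3(BJ)/def2-SVP//B3LYP-D3(BJ)/def2-SVP in the gas phase that comes to -42.7 kcal/mol. Outside that comparison, ωB97M-V/def2-TZVP, which benchmarks usually find more accurate, gives this step a barrier of 22.5 kcal/mol and a reaction energy of -29.3 kcal/mol on the same geometries.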